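In `CC[C+]([CH:2]=[CH2:3])[C:7](C(F)(F)F)=[CH2:5]>>CCC1=[C:7](C(F)(F)F)[CH2:5][CH2:3][CH+:2]1` one new bond has to be made, C3-C5, while C3-C2 and C7-C5 each drop to a single bond. As drawn, from left to right, this step is a 4 pi electrocyclic ring closure of a pentadienyl cation.

Start with the left-hand side, `[CH2:3]=[CH:2][C+](CC)[C:7](=[CH2:5])C(F)(F)F`. It is an open-chain cation, and the positive charge is drawn on a carbon that carries no label. That carbon holds three groups. One is an ethyl group, which has no bond on the list of changes. The second is a vinyl arm, with C2 double-bonded to C3; C2 has one hydrogen and C3 is a methylene end. The third arm has C7 double-bonded to C5; C5 is again a methylene end, and C7 carries a trifluoromethyl group where C2 has its hydrogen. The chain of five carbons therefore runs C3, C2, the charged carbon, C7, C5. Only hydrogen sits on C3 and C5. The trifluoromethyl group stands one atom in from C5, and the ethyl group stands on the middle carbon of the chain, bonded to both C2 and C7.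

The job is to tie the two methylene ends to each other. C3 and C5 are the termini of the chain, so joining them closes a ring. The right-hand side, `CCC1=[C:7](C(F)(F)F)[CH2:5][CH2:3][CH+:2]1`, is a cation with a five-membered carbon ring. Going round that ring, the members are C2, C3, C5, C7 and the carbon that bears the ethyl group. C3 and C5 are now neighbouring methylene groups, joined by the new bond. The ring has one double bond left, drawn between C7 and the ethyl-bearing carbon, so the trifluoromethyl group and the ethyl group stand on the two ends of that double bond. The positive charge is now drawn on C2, which has its one hydrogen and is bonded to the ethyl-bearing carbon. Each side of the equation carries one positive charge, and every hydrogen stays on the carbon it started on.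

At B3LYP-D3(BJ)/def2-SVP in the gas phase: electronic energies, counted from the minimum at the reactant end of the path; a bond's progress is the share made of its change in Wiberg bond order between the path's two ends. This step's barrier is 8.4 kcal/mol and its reaction energy -18.9 kcal/mol. The saddle point has C3-C5 at 2.21 Å (bond order 0.37). There the forming bond has come 33% of its way; in its class, 180 steps computed alike, the median is 29% and eight of ten lie between 21% and 43%: this step lies inside that span. Halved at the median of their reaction energies, -21.1 kcal/mol, these steps show a median of 25% at the saddle points of the more downhill half and of 38% in the other half: in this class the bonds have come less far at the saddle points of the more downhill steps; this step is of the less downhill half. Three classes, computed alike and ordered by their median reaction energies, each with that median and, behind it, the median of how far the bonds have come at its saddle points: 52 steps of the kind a hydroboration of an alkyne by a free monomeric borane, boron and hydrogen adding to one side over four centres: -48.6 kcal/mol, 28%; this step's own class, 180 steps: -21.1 kcal/mol, 29%; 201 steps of the kind a loss of carbon dioxide from a 1,3,4-oxathiazol-2-one to a nitrile sulfide: +8.4 kcal/mol, 62%. On a next step of this step's class allow for 14 points to either side of the class's median: eight of ten or more of its steps lie within that; less far the more downhill that next step is.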